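In `C[C:1](=[O:5])[C@H:8](CC#N)[SiH:6](C)C>>C/[C:1]([O:5][SiH:6](C)C)=[CH:8]\CC#N` one bond has to be made, Si6-O5, and one has to be broken, Si6-C8. As drawn, from left to right, this step is a 1,3-shift of a silyl group from carbon to oxygen.

The reactant, `C[C:1](=[O:5])[C@H:8](CC#N)[SiH:6](C)C`, is a ketone. Its carbonyl carbon, C1, carries a methyl group, is double-bonded to the oxygen O5 and is single-bonded to C8. As drawn, C8 is a stereocentre with four different substituents: C1, one hydrogen, the silicon atom Si6, and a methylene group that bears a cyano group. Si6 carries one hydrogen and two methyl groups, and in the reactant its fourth bond goes to C8. The atoms C8 and O5 are both attached to C1 and have no bond to each other. Four labelled atoms take part, then: Si6, C8, C1 and O5.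

The product, `C/[C:1](=[CH:8]\CC#N)[O:5][SiH:6](C)C`, is a silyl enol ether. Si6 now stands on O5 and still carries its hydrogen and its two methyl groups, which travel with it unchanged. O5 is bonded to C1 and to Si6. In the account of the step, the Si6-O5 bond forms, and the Si6-C8 bond breaks. The C1-O5 bond drops to a single bond. The C8-C1 bond rises to a double bond. C1 keeps its methyl group, and C8 keeps its hydrogen and the methylene group with the cyano group on it. That cyano group stands two bonds away from C8 and is drawn alike on both sides of the reaction. C8 is no longer a stereocentre in the product, and the product is drawn as one defined isomer about the new double bond between C8 and C1. Neither side of the reaction bears a formal charge. Every atom outside the four labelled ones keeps its neighbours as drawn.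

Counted from the minimum at the reactant end of the path, the energies are electronic, at B3LYP-D3(BJ)/def2-SVP in the gas phase; how far a bond has come is measured by the share made of its change in Wiberg bond order from end to end of the path. The barrier comes to 30.6 kcal/mol, the reaction energy to -7.8 kcal/mol. The saddle point in numbers: Si6-O5 1.96 Å (bond order 0.43) and Si6-C8 2.29 Å (bond order 0.38). There the two forming and breaking bonds have come 55% of their way on the mean; in its class, 171 steps computed alike, the median is 54% and eight of ten lie between 52% and 55%: this step lies at the upper edge of that span, within a point of its end. Cut in two at their median reaction energy, -7.8 kcal/mol, these steps part so: the more downhill half has its saddle points at a median of 53%, the other half at 55%: in this class the bonds have come less far at the saddle points of the more downhill steps; this step is of the more downhill half. Beside two other classes computed alike, from the most downhill on, each with its median reaction energy and the median of how far the bonds have come at its saddle points: 40 steps of the kind an addition of a singlet carbene to an alkene (cyclopropanation): -47.4 kcal/mol, 34%; 407 steps of the kind a 1,3-dipolar cycloaddition of a nitrone to an alkene: -20.2 kcal/mol, 39%; this step's own class, 171 steps: -7.8 kcal/mol, 54%. A next step of this step's class has 2 points to allow for around the class's median: eight of ten or more of its steps keep within that; less far the more downhill that next step is.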